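In `C=C(C)[CH:8]=[O:3].N#[C:4][CH2:1][CH3:7]>>[CH2:7]=[CH2:1].C=C(C)[CH:8]([OH:3])[C:4]#N`, C4-C8 and H7-O3 have to be made and C1-C4 and C7-H7 have to be broken: how far does the barrier of a step like this depend on the kind of calculation, and what should I allow for on the next one?

What changes in this step is this: a carbon-carbon bond forms, a hydrogen-oxygen bond forms, a carbon-carbon bond breaks, a carbon-hydrogen bond breaks, a carbon-carbon single bond becomes a double bond and a carbon-oxygen double bond becomes a single bond; the class of this step holds steps that start from two molecules, taken from a public data set and computed anew, that share one pattern of such changes with it. In the steps of one class the same bonds change and the same ones share an atom; the members have at most 10 non-hydrogen atoms.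

Take the two molecules in turn. The first is an aldehyde: C8 carries one hydrogen, is double-bonded to O3, and is joined to an alkene carbon that bears a methyl group and a terminal methylene. The second is propanenitrile: C4 is the cyano carbon, triply bonded to nitrogen, C1 is the methylene next to it, C7 is the methyl end, and H7 is one of the three hydrogens on C7. The cyano group passes from C1 to C8: C1-C4 breaks and C4-C8 forms in the same step. H7 passes from C7 to O3: C7-H7 breaks and H7-O3 forms. C8-O3 drops to a single bond, and C1-C7 rises to a double bond. At the saddle point the reacting atoms C4, C8, O3, H7, C7 and C1 form a ring of six atoms. The products are ethylene, built on C1 and C7, and an alcohol in which C8 now bears a hydroxyl group, O3 with the former H7, and the cyano group of C4.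

Geometries from B3LYP-D3(BJ)/def2-SVP; on them electronic energies in the gas phase, barriers from the separated molecules. From B3LYP-D3(BJ)/def2-SVP to ωB97M-V/def2-TZVP this step's barrier goes from 67.8 kcal/mol to 78.2 kcal/mol: by +10.4 kcal/mol. Among the 48 steps of its class computed alike the median move is +9.4 kcal/mol; between +6.9 kcal/mol and +11.7 kcal/mol lie eight of ten: this step lies inside that span. What carries over to a next step computed alike is the barrier at B3LYP-D3(BJ)/def2-SVP plus the class's median, with an allowance of 2.5 kcal/mol, as an estimate of the barrier at ωB97M-V/def2-TZVP: in the class itself that held for eight of ten or more of the steps. This step's own barriers, 67.8 kcal/mol at B3LYP-D3(BJ)/def2-SVP and 78.2 kcal/mol at ωB97M-V/def2-TZVP, differ by 10.4 kcal/mol; once the median is added the distance is 1.0 kcal/mol (the sum: 77.2 kcal/mol): within the allowance. The 48 steps counted include this step.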